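The problem as set concerns `C=[N:3][CH:8]=C.N[C:4](O)=[CH2:5]>>C=[N:3][C:4](N)(O)[CH2:5][CH:8]=C`, in which the two reactants `C=CN=C` and `C=C(N)O` give the single product `C=CCC(N)(O)N=C`. How high is the barrier, and where between the two sides does the transition state stand? The convention for the answer is as follows. The RGD1 data set reports no path followed from this saddle point at a DFT level; it assigned the saddle point to this reaction with a trained classifier. The saddle point and the energies are the set's: electronic energies at B3LYP-D3/TZVP in the gas phase, each side as the set optimised it, each molecule on its own. Ours, at B3LYP-D3(BJ)/def2-SVP on the set's geometries, are the bond orders (Wiberg, IAO basis) and the IAO charges.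

The solution begins with the drawn structures. In the reactants N3 is bonded to C8, and C4 is doubly bonded to C5 and bears an amino group and a hydroxyl group. In the product N3 sits on C4 and C5 on C8. Two bonds are new, C4-N3 forms and C5-C8 forms, while C8-N3 breaks. The four labelled atoms make up a four-membered ring at the transition state.

The forecaster reasoned that a four-centre insertion into a sigma bond would be costly. It thought that the two donor groups on C4 should let this carbon carry positive charge and should make C5 nucleophilic, so that the cost would be eased somewhat. The forecaster expected the lone pair on N3 to bond readily to C4, and it expected the carbon-carbon bond at the vinylic centre to be the longer of the two new bonds.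

For the geometry of the ring, the calculation gives 1.97 Å for C5-C8 and 1.56 Å for C4-N3 and 1.50 Å for C8-N3 at the transition state. On the new carbon-carbon bond: the forecast of 2.25 Å for C5-C8 came out 0.28 Å too long. On the new carbon-nitrogen bond: the forecast of 1.95 Å for C4-N3 came out 0.39 Å too long. On how far each has come: C4-N3 has made 81% of its change in bond order, and C5-C8 has made 48% of its change in bond order. For the breaking bond, C8-N3 has made 22% of its change in bond order. As to the position of the saddle point, on average the three forming and breaking bonds stand at 50% of their change in bond order.

For the height, the calculation gives a barrier of 53.1 kcal/mol above the separate reactants. On this energy: the blind forecast of 45.0 kcal/mol for the barrier came out 8.1 kcal/mol too low. The balance between the two sides is a -19.7 kcal/mol reaction energy. The way back has a reverse barrier of 72.8 kcal/mol above the product.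

Answer: a barrier of 53.1 kcal/mol above the separate reactants at B3LYP-D3/TZVP; a central transition state.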